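The question is how far along its path the saddle point of the step `COC(=O)[C:8]1=[C:6]([N+](=O)[O-])[CH2:2][S:7](=O)(=O)[CH2:4]1>>COC(=O)[C:8]([C:6]([N+](=O)[O-])=[CH2:2])=[CH2:4].O=[S:7]=O` lies, and where that stands among the steps of its class.

The nitrogen of a nitro group is bonded directly to C6, and the carbonyl carbon of a methyl ester group is bonded directly to C8. C6 and C8 carry no hydrogen, and they share the double bond C6-C8. Next to C6 stands C2, and next to C8 stands C4. Both C2 and C4 are methylene carbons with two hydrogens each, and both are bonded to S7, which also carries two oxygen atoms. The reactant `COC(=O)[C:8]1=[C:6]([N+](=O)[O-])[CH2:2][S:7](=O)(=O)[CH2:4]1` is a ring of five atoms, running S7, C2, C6, C8, C4 and back to S7. The two carbons of its double bond carry different groups, so C2 and C4 are different methylene carbons: C2 stands on the side of the nitro group, C4 on the side of the ester group.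

As drawn, from left to right, this step is a cheletropic loss of sulfur dioxide from a 3-sulfolene to a diene.

On the right of the arrow stand two molecules. The sulfur dioxide `O=[S:7]=O` holds S7 with its two oxygen atoms, which stay bonded to it throughout. The diene `[CH2:4]=[C:8]([C:6](=[CH2:2])[N+](=O)[O-])C(=O)OC` is an open chain of the four carbons C2, C6, C8 and C4. Two bonds break in this step: C2-S7 breaks, and C4-S7 breaks. The ring is thereby opened, and S7 ends with no bond to carbon. Nothing forms between atoms that were unbonded on the left, and the remaining changes lie within the carbon frame. C2-C6 rises to a double bond. C8-C4 rises to a double bond. C6-C8 drops to a single bond. The nitro group stays on C6 and the ester group stays on C8, so in the diene these two groups stand on the inner carbons of the chain, side by side, while C2 and C4 are its two methylene ends. Each of those ends keeps its two hydrogens. The nitro group has the same formal charges on both sides of the arrow, on its nitrogen and on one of its oxygen atoms.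

A bond's progress is the share made of its change in Wiberg bond order from end to end of the path; the energies, electronic, in the gas phase, at B3LYP-D3(BJ)/def2-SVP, count from the minimum at the reactant end of the path. The barrier comes to 19.9 kcal/mol, the reaction energy to -6.6 kcal/mol. The saddle point in numbers: C2-S7 2.30 Å (bond order 0.35) and C4-S7 2.36 Å (bond order 0.32). 55%: so far, on the mean, the two breaking bonds have come at the saddle point; over 408 steps of the class, computed alike, the median is 54%, and the middle eight tenths run from 50% to 58%: this step lies inside that span. Of these steps the half with a reaction energy of +1.1 kcal/mol or under has its saddle points at a median of 54%, the other half at 55%: within a point of each other: in this class the two halves do not part; this step is of the half with the lower reaction energies. Three classes, computed alike and ordered by their median reaction energies, each with that median and, behind it, the median of how far the bonds have come at its saddle points: a 1,3-dipolar cycloaddition of a diazo compound to an alkyne, 233 steps: -44.0 kcal/mol, 27%; a transfer of two hydrogens from formic acid to a carbonyl group, drawn as one step, 66 steps: -17.7 kcal/mol, 42%; this step's class, 408 steps: +1.1 kcal/mol, 54%. A next step of this step's class has 4 points to allow for around the class's median: eight of ten or more of its steps keep within that. Oxidised sulfur needs a larger basis than def2-SVP. B3LYP-D3(BJ)/def2-SVP puts this step's barrier too low: on the same geometries ωB97M-V/def2-TZVP gives 33.7 kcal/mol. For steps of this kind ωB97M-V/def2-TZVP puts the reaction energy about 13 kcal/mol higher than B3LYP-D3(BJ)/def2-SVP does, which would make it about +6 kcal/mol for this step. In electronic energy the step is therefore uphill, not downhill. At ωB97M-V/def2-TZVP the median reaction energy for this step's class would be about +14 kcal/mol in place of +1.1 kcal/mol.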